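`CCS[CH:3]=[CH2:9].FC(F)(F)[C:10](=[O:8])[O:1][OH:4]`

Which bonds have to be made and broken among C3, C9, O4, O1, H4 and O8? You can read them off the reaction as drawn: `CCS[CH:3]=[CH2:9].FC(F)(F)[C:10](=[O:8])[O:1][OH:4]>>CCS[C@@H:3]1[CH2:9][O:4]1.FC(F)(F)[C:10]([OH:8])=[O:1]`. As drawn, from left to right, this step is an epoxidation of an alkene by a peracid (the Prilezhaev reaction).

Take the left side, one molecule at a time. There you have ethyl vinyl sulfide, whose carbon-carbon double bond runs between C3 and C9. What sits on those two atoms? C3 carries one hydrogen and a sulfur atom, and that sulfur carries an ethyl group. C9 is a methylene end, with two hydrogens and no other group. Beside it stands trifluoroperacetic acid. In this molecule C10 is double-bonded to O8 and single-bonded to O1, and it carries the trifluoromethyl group. O1 is joined to O4, and O4 carries H4.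

Now, what happens at O4? You can see that O4-O1 breaks and O4-H4 breaks. C9-O4 forms and C3-O4 forms, so O4 ends up bonded to both carbons of the old double bond, and C9-C3 drops to a single bond. Where does H4 go? H4-O8 forms, which puts that hydrogen on the oxygen of the old carbonyl group. O1-C10 rises to a double bond, and C10-O8 drops to a single bond. So count them up: three bonds form, two break, and three change their order, all in the same step.

What do you have on the right, then? One product is an epoxide, and its ring is three-membered. C3, C9 and O4 are the atoms of that ring. The sulfur with its ethyl group stays on C3, and C9 remains a methylene carbon. The other product is trifluoroacetic acid, with the trifluoromethyl group still on C10, the former H4 on O8, and O1 as the new carbonyl oxygen. Notice what stays off the list of changing bonds: the carbon-sulfur bond at C3, the bonds of the ethyl group and the bonds of the trifluoromethyl group.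

How far a bond has come means the share that it has made of its change in Wiberg bond order between the path's two ends; energies are electronic, at B3LYP-D3(BJ)/def2-SVP, in the gas phase, counted from the complex of the two partners. The barrier comes to 13.6 kcal/mol, the reaction energy to -54.0 kcal/mol. At the saddle point C9-O4 measures 2.07 Å (bond order 0.30), C3-O4 measures 2.39 Å (bond order 0.14), H4-O8 measures 1.81 Å (bond order 0.09), O4-H4 measures 0.99 Å (bond order 0.77) and O4-O1 measures 1.78 Å (bond order 0.56). The 120 steps of its class, computed alike, have a median of 28% for how far the several forming and breaking bonds have come at the saddle point, and eight of ten lie between 23% and 32%; here it is 21% on the mean: this step lies under the lower end of that span. Halved at the median of their reaction energies, -52.6 kcal/mol, these steps show a median of 27% at the saddle points of the more downhill half and of 29% in the other half: in this class the bonds have come less far at the saddle points of the more downhill steps; this step is of the more downhill half. The 87 classes computed alike, cut in three by their median reaction energies: in the most downhill third (-107.9 kcal/mol to -31.5 kcal/mol) the classes' saddle points lie at a median of 27%, in the middle third at 39%, in the third at the uphill end (-9.5 kcal/mol to +39.7 kcal/mol) at 51%; this step's class, at -52.6 kcal/mol, is of the first third; for related steps textbooks know this direction, the more downhill the earlier the saddle point, as the Hammond postulate. In this step's class the bonds have come within 5 points of the class's median in eight of ten or more of the steps: so much to allow for on a next step of the class; less far the more downhill that next step is.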